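`CC(=O)c1ccc(/[CH:7]=[CH:6]/[CH2:5][SiH2:4]C)cc1`

At the reactant end of the path the molecule is an allylsilane, and every bond stands where the drawing puts it. Si4 carries a methyl group and two hydrogens, and its fourth bond goes to the methylene carbon C5. C5 is joined by a single bond to C6, C6 is joined by a trans double bond to C7, and C7 carries a benzene ring with an acetyl group at the para position.

The reaction as drawn is `CC(=O)c1ccc(/[CH:7]=[CH:6]/[CH2:5][SiH2:4]C)cc1>>CC(=O)c1ccc([C@H:7]([SiH2:4]C)[CH:6]=[CH2:5])cc1`.

As drawn, from left to right, this step is a 1,3-silyl shift of an allylsilane.

Read the two sides against each other and the changes are plain. The silyl group leaves C5 and ends up on C7, the carbon that holds the ring. Si4-C5 breaks and Si4-C7 forms. In the same step C6-C7 drops to a single bond and C5-C6 rises to a double bond, so the product carries a terminal vinyl group on C7. C7 now holds four different groups: the ring, a hydrogen, the silyl group and the vinyl group. The ring and the acetyl group are drawn alike on both sides.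

So a silyl group has to cross from one end of a three-carbon chain to the other. What I want from the calculation is the height of that crossing and the order in which the two silicon bonds change. Throughout, barriers are counted from the minimum at the reactant end of the path; unless something else is named they are given in electronic energy, in the gas phase, at B3LYP-D3(BJ)/def2-SVP. Bond orders are Wiberg bond orders in the IAO basis.

Take Si4 and its distances to C5 and C7. 2% into the stretch of the path in which the bonds change, the electronic energy at B3LYP-D3(BJ)/def2-SVP in the gas phase stands at 21.9 kcal/mol above the minimum at the reactant end of the path; Si4-C7 is 2.86 Å long (bond order 0.03), Si4-C5 is 1.94 Å long (0.79).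

How high does the path go on its way from C5 to C7? The crossing costs a 45.7 kcal/mol barrier in electronic energy above the minimum at the reactant end of the path at B3LYP-D3(BJ)/def2-SVP in the gas phase. Beside it stands a 45.5 kcal/mol barrier in electronic energy above the minimum at the reactant end of the path at ωB97M-V/def2-TZVP//B3LYP-D3(BJ)/def2-SVP in the gas phase.

Where on the path does the transition state lie? The transition state lies at 55% of the stretch of the path in which the bonds change. Judged by how far the bond changes have come at the transition state, 53% on average (under 40% early, over 60% late), the transition state is central; the per cent of the stretch says where it lies on the way, which is another measure.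

Do Si4-C5 and Si4-C7 change in step, or one after the other? Along the path Si4-C7 lags behind Si4-C5. Si4-C5 reaches half of its change at 35% of the stretch of the path in which the bonds change, and Si4-C7 reaches half of its change at 69% of that stretch. At the transition state, Si4-C5 is further along than Si4-C7. The path has a single stage.

Now look at Si4 and C7 once more, past the transition state. 99% into the stretch of the path in which the bonds change, the electronic energy at B3LYP-D3(BJ)/def2-SVP in the gas phase stands at 25.2 kcal/mol above the minimum at the reactant end of the path; Si4-C7 is 2.00 Å long (bond order 0.74), Si4-C5 is 2.89 Å long (0.04).

At 99% of that stretch the path is not yet at its end: the energy there lies 19.5 kcal/mol above the minimum at the product end of the path. The step has a reaction energy in electronic energy between the minima at the two ends of the path at B3LYP-D3(BJ)/def2-SVP in the gas phase that comes to 5.7 kcal/mol.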